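The bonds to make and break in `CO[C:9]1=[CH:2][C@@H:8](c2ccncc2)[C:7]1=O>>CO[C:9](/[CH:2]=[CH:8]\c1ccncc1)=[C:7]=O`: C7-C8 breaks, and that is the one bond lost outright; no new bond forms between atoms that were apart, and the other three changes are changes of order among bonds already there. As drawn, from left to right, this step is an electrocyclic ring opening of a cyclobutenone to a vinylketene.

The reactant has a four-membered ring of carbons: C9, C2, C8 and C7 in that sequence, with C7-C9 closing the ring. C7 is the ketone carbon and carries the carbonyl oxygen. C9 carries the methoxy group and is double-bonded to C2, which bears one hydrogen. C8 is the one saturated ring carbon, bonded to both C2 and C7. It bears one hydrogen and a pyridyl group, attached through the carbon para to the pyridine nitrogen, and it is a stereocentre as drawn. No bond of the pyridine ring or the methoxy group is among the changes.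

Once C7-C8 is broken, the ring is open. C7-C9 rises to a double bond, C9-C2 drops to a single bond, and C2-C8 rises to a double bond. New in the open chain: a ketene unit running from C9 through C7 to the oxygen, with the methoxy group on C9, and an alkene C2-C8 with one hydrogen on each carbon, the pyridyl group on C8 drawn cis to C9. C8 is no longer a stereocentre.

Geometries from B3LYP-D3(BJ)/def2-SVP; on them electronic energies in the gas phase, barriers from the minimum at the reactant end of the path. Between B3LYP/def2-SVP and B3LYP-D3(BJ)/def2-SVP this step's barrier moves by -1.1 kcal/mol: from 29.6 kcal/mol to 28.5 kcal/mol. Its class, 95 steps computed alike, has a median of -0.6 kcal/mol for that change, with eight of ten from -1.0 kcal/mol to -0.3 kcal/mol: this step lies under the lower end of that span. A next step of this class computed alike: its barrier at B3LYP/def2-SVP plus the class's median, give or take 0.4 kcal/mol, is what to expect at B3LYP-D3(BJ)/def2-SVP: it held in eight of ten or more of these steps. For this step the sum is 29.0 kcal/mol and the barrier at B3LYP-D3(BJ)/def2-SVP 28.5 kcal/mol: 0.5 kcal/mol apart, outside the allowance; taken as it is, the barrier at B3LYP/def2-SVP misses that at B3LYP-D3(BJ)/def2-SVP by 1.1 kcal/mol; this step is itself among the 95 steps counted.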